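`C[C:4]([CH3:3])=[CH:10][CH-:5][N+:6]#[C:9]c1cccc(C#N)c1`

H3-C9 has to be made and H3-C3 has to be broken in `C[C:4]([CH3:3])=[CH:10][CH-:5][N+:6]#[C:9]c1cccc(C#N)c1>>C[C:4](=[CH2:3])/[CH:10]=[CH:5]\[N:6]=[CH:9]\c1cccc(C#N)c1`. As drawn, from left to right, this step is a [1,6] shift of hydrogen from a methyl group, cis to the dipole on the far carbon of the vinyl group, to the nitrile carbon of a C-vinyl nitrile ylide, giving a 2-azatriene. In the reactant, C5 bears one hydrogen and the formal negative charge, while its neighbour N6 bears the formal positive charge and is triply bonded to C9. C9 carries no hydrogen, and its one substituent is a phenyl ring with a cyano group meta to the point of attachment. On the other side of C5 stands C10, a carbon with one hydrogen, doubly bonded to C4. C4 holds two methyl groups, and C3, the carbon of one of them, holds H3. Along the open chain C3, C4, C10, C5, N6, C9, the carbon that gives up H3 and the carbon that receives it are the two ends. H3 passes from C3 to C9, and C9 in the product carries the former H3, the ring and a double bond to N6. C3 is left as a methylene end, and C3-C4 rises to a double bond. C4-C10 drops to a single bond, and C10-C5 rises to a double bond. The product is neutral, with no formal charge on any atom. As drawn, C4 and N6 stand cis across C10-C5, and C5 and the ring stand trans across the double bond between N6 and C9. The zero of every barrier is the reactant at its lowest located minimum; the structures are the gas-phase ones throughout, and a solvent model is laid on them in single-point calculations; barriers are told in electronic energy, at B3LYP-D3(BJ)/def2-SVP. This step's barrier is 12.5 kcal/mol in the gas phase and 13.2 kcal/mol in a conductor-like polarizable continuum model of toluene, a shift of +0.7 kcal/mol with the change of medium. Looking at all 166 counted steps of this class, the median of the shifts is +0.6 kcal/mol, and +0.4 kcal/mol to +0.8 kcal/mol is the span of eight in ten; this step, itself counted, lies within that span. Turning to a further step of this class, its barrier in the gas phase plus 0.6 kcal/mol stands for the one in the conductor-like model of toluene, in most cases within 0.2 kcal/mol, the span's greatest distance from the median; such a margin leaves the continuum model's own error aside. Worked through for this step, 12.5 kcal/mol plus 0.6 kcal/mol equals 13.1 kcal/mol, while the conductor-like model of toluene gives 13.2 kcal/mol, and that leaves 0.1 kcal/mol, inside the margin; without the 0.6 kcal/mol of the rule the gap is 0.7 kcal/mol.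

How often such an estimate holds was counted on some computed cases of the class; for further cases it may hold less often.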